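`COCc1ccc(-[c:8]2[n:2][n:3][n:9](C)[n:7]2)cc1`

The bonds to settle are these: C8-N2 and N9-N3 have to break, while C8-N7 and N3-N2 change their order, all in the drawn reaction `COCc1ccc(-[c:8]2[n:2][n:3][n:9](C)[n:7]2)cc1>>COCc1ccc([C:8]#[N+:7][N-:9]C)cc1.[N:2]#[N:3]`. The step drawn here, read from left to right, is a loss of dinitrogen from a 2,5-disubstituted tetrazole to a nitrile imine.

The left side of the arrow holds one neutral molecule, `COCc1ccc(-[c:8]2[n:2][n:3][n:9](C)[n:7]2)cc1`, and no second reagent. Its five-membered ring is made of one carbon and four nitrogens. Going round the ring, the atoms run C8, N2, N3, N9, N7 and back to C8. C8 is the ring's one carbon, and it carries a benzene ring. That benzene ring in turn carries a methoxymethyl group, para to its bond to C8. N9 carries a methyl group. N2, N3 and N7 carry no substituent, and no ring atom bears a hydrogen.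

Breaking C8-N2 and N9-N3 cuts the five-membered ring in two places, and N2 and N3 leave it as a pair. That pair is the small product `[N:2]#[N:3]`, with N3-N2 drawn as a triple bond. What remains is the open chain `C[N-:9][N+:7]#[C:8]c1ccc(COC)cc1`. In it, C8-N7 is drawn as a triple bond, N7 bears a positive formal charge, and N9 bears a negative formal charge beside its methyl group. No bond forms between atoms that were apart in the reactant. The benzene ring and its methoxymethyl group are drawn unchanged on both sides of the arrow.

Counted from the reactant at its lowest located minimum; in this class one molecule passes through the saddle point; all at B3LYP-D3(BJ)/def2-SVP in the gas phase, the geometries and harmonic frequencies too. Added here is the change in zero-point energy, the energy that a molecule's vibrations keep even at absolute zero. 44.1 kcal/mol in electronic energy, 40.2 kcal/mol with zero-point energy: a correction of -3.9 kcal/mol. 197 reactions counted for the class: a median correction of -3.7 kcal/mol, four in five between -3.9 kcal/mol and -3.6 kcal/mol. Among these reactions a correction of -3.7 kcal/mol brought the electronic barrier to the one with zero-point energy, within a margin of 0.2 kcal/mol, in at least four cases in five. Here: 40.4 kcal/mol with the median correction, 40.2 kcal/mol by the calculation: 0.2 kcal/mol apart, inside the margin.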